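`Cl[C:10]1=[CH:4][CH:6]=[CH:8][CH2:7][CH2:5]1.N#C/[CH:13]=[CH:12]/C#N`

A chlorine sits on C10, directly beside the ring carbon C5, and a cyano group sits on each of the alkene carbons C12 and C13, trans across their double bond, in the reaction as drawn: `Cl[C:10]1=[CH:4][CH:6]=[CH:8][CH2:7][CH2:5]1.N#C/[CH:13]=[CH:12]/C#N>>Cl[c:10]1[cH:4][cH:6][cH:8][cH:7][cH:5]1.N#C[CH2:13][CH2:12]C#N`. The step drawn here, read from left to right, is a transfer of two hydrogens from a dihydroarene to an alkene, drawn as one step.

The molecule on the left is a six-membered carbon ring bearing one chlorine, drawn with the double bonds C10-C4 and C6-C8 and with two neighbouring saturated carbons, C5 and C7. Each of these two carbons carries two hydrogens, and the ones that move are called H5 on C5 and H7 on C7. C5 is bonded to C10, the carbon with the chlorine, and C7 is bonded to C8, which carries one hydrogen and no other group. The partner is fumaronitrile: C12 and C13 each carry one hydrogen and one cyano group, so the alkene is symmetric as drawn.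

Two bonds form and two break, and all four are bonds to hydrogen. H5 passes from C5 to C12: C5-H5 breaks and H5-C12 forms. H7 passes from C7 to C13: H7-C7 breaks and H7-C13 forms. C13-C12 drops to a single bond. In the ring, C7-C5 gains double-bond character, as do C7-C8, C5-C10 and C4-C6, while C10-C4 and C6-C8 lose part of theirs. New on the right are the benzene ring of chlorobenzene, where C5 and C7 bear one hydrogen each, and succinonitrile, where C12 and C13 each bear two hydrogens and one cyano group.

On geometries from B3LYP-D3(BJ)/def2-SVP throughout: electronic energies in the gas phase, with barriers from the separated molecules. This step's barrier reads 19.7 kcal/mol at B3LYP-D3(BJ)/def2-SVP and 30.6 kcal/mol at ωB97M-V/def2-TZVP, a move by +10.9 kcal/mol. In its class, 33 steps computed alike, the same change comes to +11.4 kcal/mol in the median and to between +10.8 kcal/mol and +11.9 kcal/mol in eight of ten: this step lies inside that span. Add the class's median to a barrier at B3LYP-D3(BJ)/def2-SVP: in eight of ten or more of these steps the sum lay within 0.6 kcal/mol of the barrier at ωB97M-V/def2-TZVP; on a next step of the class allow for as much. On this step itself 19.7 kcal/mol with the median added gives 31.1 kcal/mol, 0.5 kcal/mol from the 30.6 kcal/mol at ωB97M-V/def2-TZVP: within that allowance; without the median added the miss is 10.9 kcal/mol; this step is one of the 33 steps counted.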